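How far does the barrier of this step shift from one level of theory to another?

Start with the drawing: `CC(=O)[C:9](C)=[N+:2]=[N-:8].COC[CH:4]=[S:5]>>COC[C@H:4]1[N:8]=[N:2][C@:9](C)(C(C)=O)[S:5]1`. C9, the carbon end of the diazo unit, carries a methyl group and an acetyl group, and N8 is the terminal nitrogen. C4, the carbon of the thiocarbonyl group, carries one hydrogen and a methoxymethyl group. Two bonds form, C9-S5 and N8-C4, and they close a five-membered ring that also holds N2. C9-N2 drops to a single bond, and so does S5-C4.

As drawn, from left to right, this step is a 1,3-dipolar cycloaddition of a diazo compound to a thiocarbonyl group.

At the saddle point the reacting atoms form a ring of five atoms, and the carbonyl group on C9 is s-cis: its oxygen lies on the same side of its bond to C9 as the double bond C9-N2. That saddle point and the minima on both sides were optimised at B3LYP-D3(BJ)/def2-SVP, and every other level here is a single point on those geometries.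

So the questions are plain ones. How high is the barrier at the geometry's own level? What does it come to with another basis set, and what with another functional? Which way does each shift go, and by how much?

The setting, unless another is named: electronic energy, B3LYP-D3(BJ)/def2-SVP, the gas phase, with a barrier measured from the separated molecules. For the geometry's own level, the calculation finds a barrier of 3.1 kcal/mol in electronic energy above the separated molecules at B3LYP-D3(BJ)/def2-SVP in the gas phase. Over the whole step it has a -28.3 kcal/mol reaction energy in electronic energy between the separate, relaxed molecules of the two sides at B3LYP-D3(BJ)/def2-SVP in the gas phase.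

Take the basis set next. On the same geometries, B3LYP-D3(BJ)/def2-TZVP yields a barrier of 6.2 kcal/mol in electronic energy above the separated molecules at B3LYP-D3(BJ)/def2-TZVP//B3LYP-D3(BJ)/def2-SVP in the gas phase. Over the whole step, those geometries yield a -23.5 kcal/mol reaction energy in electronic energy between the separate, relaxed molecules of the two sides at B3LYP-D3(BJ)/def2-TZVP//B3LYP-D3(BJ)/def2-SVP in the gas phase. In electronic energy in the gas phase, the change from B3LYP-D3(BJ)/def2-SVP to B3LYP-D3(BJ)/def2-TZVP//B3LYP-D3(BJ)/def2-SVP raises the barrier, counted from the separated molecules, by 3.1 kcal/mol.

Then comes the functional, with PBE0-D3(BJ)/def2-SVP on the same geometries. The saddle point now stands at a barrier of 1.6 kcal/mol in electronic energy above the separated molecules at PBE0-D3(BJ)/def2-SVP//B3LYP-D3(BJ)/def2-SVP in the gas phase. The complex of the two partners offers a second starting point, and from there the calculation reports a barrier of 5.8 kcal/mol in electronic energy above the complex of the two partners at PBE0-D3(BJ)/def2-SVP//B3LYP-D3(BJ)/def2-SVP in the gas phase. One caution: in a basis of this size each partner borrows the other's basis functions once the two are close, which lowers the complex and the transition state by a few kcal/mol against the separated molecules (basis-set superposition). Over the whole step, the same geometries yield a -35.4 kcal/mol reaction energy in electronic energy between the separate, relaxed molecules of the two sides at PBE0-D3(BJ)/def2-SVP//B3LYP-D3(BJ)/def2-SVP in the gas phase. In electronic energy in the gas phase, the change from B3LYP-D3(BJ)/def2-SVP to PBE0-D3(BJ)/def2-SVP//B3LYP-D3(BJ)/def2-SVP lowers the barrier, counted from the separated molecules, by 1.5 kcal/mol. Outside that comparison, ωB97M-V/def2-TZVP, which benchmarks usually find more accurate, gives this step a reaction energy of -34.0 kcal/mol on the same geometries. ωB97M-V/def2-TZVP also gives this step a barrier of 5.6 kcal/mol above the separated molecules, though there it is not clearly the better level.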